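`[CH2:2]=[N+:1]=[N-:3].CCN(C)[C:5]#[N:6]`

The ring of atoms in which the bonds change runs through C2, N1, N3, N6 and C5 in the reaction as drawn, `[CH2:2]=[N+:1]=[N-:3].CCN(C)[C:5]#[N:6]>>CCN(C)[C:5]1=[N:6][N:3]=[N:1][CH2:2]1`.

As drawn, from left to right, this step is a 1,3-dipolar cycloaddition of a diazo compound to a cyano group.

On the left stand two molecules. One is diazomethane, `[CH2:2]=[N+:1]=[N-:3]`, a chain of three heavy atoms: the methylene carbon C2 at one end, N1 in the centre with the formal positive charge, and N3 at the other end with the formal negative charge. The other is a cyanamide, `CCN(C)[C:5]#[N:6]`, whose cyano carbon C5 carries an amino nitrogen bearing one ethyl and one methyl group; N6 is the terminal nitrogen of its triple bond. On the right stands a single molecule, `CCN(C)[C:5]1=[N:6][N:3]=[N:1][CH2:2]1`, with a ring of five atoms: two carbons and three nitrogens. C2-C5 forms, joining the methylene carbon to the cyano carbon. N3-N6 forms, joining the two terminal nitrogens. The drawing shows no link between labelled atoms lost outright. C2-N1 drops to a single bond. C5-N6 drops from a triple to a double bond. The formal charges on N1 and N3 are gone on the product side.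

For both reaction energies the reactant side's energy is taken off the product side's: a difference between the separate, relaxed molecules of the two sides; the class is one in which two molecules become one; everything here is at B3LYP-D3(BJ)/def2-SVP in the gas phase, the geometries and harmonic frequencies too. In electronic energy the reaction energy is -24.5 kcal/mol, with zero-point energy -19.5 kcal/mol: this step's correction comes to +5.0 kcal/mol. Every vibration keeps some energy even at absolute zero, its zero-point energy; where two molecules join, part of their translation and rotation turns into new vibrations, which add to the product side's zero-point energy. Whatever the class, over 22,029 computed steps in which two molecules become one, the largest with 28 non-hydrogen atoms, the corrections have their median at +4.5 kcal/mol; +3.4 kcal/mol to +5.6 kcal/mol holds four in five; so a step of no known class is estimated by its electronic reaction energy plus 4.5 kcal/mol, with 1.1 kcal/mol as the margin. That margin comes from the classes counted, most of them cycloadditions, and holds less often outside them. In this class by itself 63 steps are counted: a median correction of +4.0 kcal/mol, with four in five from +3.2 kcal/mol to +4.6 kcal/mol; the step told here stands over that range. The reaction energy with zero-point energy of a further step of this class is estimated by its electronic reaction energy plus 4.0 kcal/mol, the margin being 0.8 kcal/mol, as far as that range reaches from the median; the two margins come from how far the corrections scatter; the error of the level itself is in neither. This step by the coarser rule: -20.0 kcal/mol, against -19.5 kcal/mol from the calculation, a gap of 0.5 kcal/mol, inside that rule's margin of 1.1 kcal/mol. The class's rule on this step: -24.5 kcal/mol plus 4.0 kcal/mol gives -20.5 kcal/mol, 1.0 kcal/mol from the computed -19.5 kcal/mol, outside the class's margin of 0.8 kcal/mol; the nearer estimate is the coarser one.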